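The question is how high the barrier of the step below lies, how long its two forming bonds are at the transition state and what kind of transition state it has, set against a forecast made blind. The forecaster could see the structures, the bonds that change, the level, the medium and what was asked. It could see no number of the calculation, neither an energy nor a length nor a bond order nor a charge.

The step as drawn is `Clc1ccc([C:5]#[N+:8][S-:3])cc1.C[Se][CH:4]=[CH2:6]>>C[Se][C@H:4]1[S:3][N:8]=[C:5](c2ccc(Cl)cc2)[CH2:6]1`. The step drawn here, read from left to right, is a 1,3-dipolar cycloaddition of a nitrile sulfide to an alkene. Partner A is `[S-:3][N+:8]#[C:5]c1ccc(Cl)cc1`, which bears S3, C5 and N8, and partner B is `[CH2:6]=[CH:4][Se]C`, which bears C4 and C6. In partner A the chain runs from S3 through N8 to C5, and C5 carries a chlorophenyl ring. S3 bears the formal negative charge, N8 bears the formal positive charge, and C5-N8 is drawn as a triple bond. In partner B, C4 carries the methylseleno group and C6 is the methylene end of the double bond C6-C4. Two bonds form: C5-C6 joins the methylene end to the carbon of the chain, and S3-C4 joins the sulfur to the carbon that bears selenium. C6-C4 drops to a single bond, and C5-N8 is drawn double in the product. The product holds a five-membered ring of one sulfur, one nitrogen and three carbons, with the chlorophenyl ring on the carbon doubly bonded to nitrogen and the methylseleno group on the carbon bonded to sulfur.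

The forecaster argued that the selenium lone pair would polarize the alkene. It expected that polarization to pull the two forming distances apart. The forecaster assumed that the S3-C4 distance would exceed the C5-C6 distance for a third-row atom such as sulfur. The forecaster judged the nitrile sulfide to be a highly reactive dipole, and it reasoned that the electron-rich alkene should be a well-matched partner. From these two points the forecaster inferred a value for the barrier above the complex. The forecaster pictured a triple bond only slightly bent and an alkene only slightly pyramidalized at the transition state. The forecaster concluded that this transition state should lie early on the path.

Now the calculation, beginning with the saddle point itself. It has a single imaginary frequency of 306i cm-1, and along the path the bonds change in one stage. The optimised structure has C5-C6 measuring 2.21 Å at the transition state. The forecast of 2.15 Å for C5-C6 was 0.06 Å too short, which counts as a hit. The bond to sulfur comes out as S3-C4 measuring 2.95 Å. The forecast of 2.65 Å for S3-C4 was 0.30 Å too short. The path ends with C5-C6 measuring 1.52 Å at the product end of the path and S3-C4 measuring 1.85 Å.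

Lengths alone leave open how far the bonding has come, and that calls for a second measure. The bond orders are of Wiberg's kind, in the IAO basis and the charges are IAO charges, at B3LYP-D3(BJ)/def2-SVP. The saddle point shows C5-C6 with a bond order of 0.30 at the transition state and S3-C4 with a bond order of 0.20. The two bonds of the partners stand at C5-N8 with a bond order of 2.11 and C6-C4 with a bond order of 1.63. C5-C6 stands at 30% of its change in bond order, and S3-C4 stands at 20% of its change in bond order. On average the two forming bonds stand at 25% of their change in bond order. The blind forecast that the transition state would be early holds: this is an early transition state. The motion across the saddle point can be read in the same way: C5-C6 makes up 80% of the stretching of the two forming bonds in the imaginary mode, and S3-C4 makes up 20% of the stretching of the two forming bonds in the imaginary mode.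

Then the electrons: which partner hands charge to which? Turning to the frontier orbitals, the gap from the HOMO of partner A to the LUMO of partner B at B3LYP-D3(BJ)/def2-SVP, 5.8 eV, is larger than the gap from the HOMO of partner B to the LUMO of partner A at B3LYP-D3(BJ)/def2-SVP, 3.5 eV. At the saddle point, partner A has taken up 0.04 e of charge at the transition state, and partner B has given up 0.04 e of charge at the transition state. For the sulfur end the path runs from a charge of -0.11 e on S3 at the reactant end of the path to a charge of -0.02 e on S3 at the transition state. For the carbon end of the chain it runs from a charge of 0.13 e on C5 at the reactant end of the path to a charge of 0.11 e on C5 at the transition state.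

With the geometry and the charges in hand, the energies come next. The level is ωB97M-V/def2-TZVP//B3LYP-D3(BJ)/def2-SVP in the gas phase and the energies are given in electronic energy, unless something else is named; a barrier is counted from the complex of the two partners. Over the whole path the calculation gives a reaction energy of -45.8 kcal/mol in electronic energy between the minima at the two ends of the path at ωB97M-V/def2-TZVP//B3LYP-D3(BJ)/def2-SVP in the gas phase. The height of the saddle point can be split into the cost of bending each partner and the attraction between the bent partners. The 13.3 kcal/mol of electronic energy to distort partner A, the 5.3 kcal/mol of electronic energy to distort partner B and the electronic interaction energy of -15.4 kcal/mol between them add up to the barrier of 3.2 kcal/mol in electronic energy above the separated molecules at B3LYP-D3(BJ)/def2-SVP in the gas phase. The barrier that the question asks for is a barrier in electronic energy above the complex of the two partners at ωB97M-V/def2-TZVP//B3LYP-D3(BJ)/def2-SVP in the gas phase that comes to 15.6 kcal/mol. The blind forecast of 12.0 kcal/mol for the barrier in electronic energy above the complex of the two partners at ωB97M-V/def2-TZVP//B3LYP-D3(BJ)/def2-SVP in the gas phase was 3.6 kcal/mol too low.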